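Notes to self on a pair of eliminations. Start with the drawn structures. The hydrogen member is `C[CH2:3][CH2:8][O:9][CH:7]=[O:2]`, the amino member is `C[CH2:3][CH2:8][O:9][C:7](N)=[O:2]`. In both, C7 sits between O9 and O2. O9 is bonded to C8, C8 to C3, and C3 carries H3. The reacting atoms form a ring of six atoms. O2-H3 forms, C3-H3 breaks, C8-O9 breaks. The products are `C=CC` plus `[O:9]=[CH:7][OH:2]` in one case and `N[C:7](=[O:9])[OH:2]` in the other. The one change is the group on C7, either a hydrogen or an amino group. C7 itself makes and breaks no bond to a new partner, but it is bonded directly to O2 and to O9, and each of these two oxygens takes part in a bond that forms or breaks.

What would one guess from that alone? The forecaster reasoned that the nitrogen lone pair would feed electron density toward O2 and make it a better acceptor for H3. It also expected the amino group to stabilise the negative charge that would build up over the two oxygens as C8-O9 loosens, but that premise is probably mistaken, since the group is mainly a π donor and pushes electron density onto those oxygens rather than drawing it off. The forecaster thought a hydrogen on C7 would offer neither kind of help. It therefore expected the amino member to have the easier climb, and it expected the gap to stay moderate since the charge separation should be only partial.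

Convention for the energies: unless something else is named, an energy here is an electronic energy at ωB97M-V/def2-TZVP on geometries from B3LYP-D3(BJ)/def2-SVP in the gas phase, and a barrier is counted from the minimum at the reactant end of the path. For the pair, the calculation gives that the barrier in electronic energy above the minimum at the reactant end of the path at ωB97M-V/def2-TZVP//B3LYP-D3(BJ)/def2-SVP in the gas phase of the amino member lies 2.6 kcal/mol below that of the hydrogen member. On the direction: the blind forecast that the amino member would have the lower barrier holds: the barrier in electronic energy above the minimum at the reactant end of the path at ωB97M-V/def2-TZVP//B3LYP-D3(BJ)/def2-SVP in the gas phase for the amino member, 51.1 kcal/mol, is lower than that for the hydrogen member, 53.7 kcal/mol. On the size: the blind forecast of 3.0 kcal/mol for the gap by which the amino member would lie below the other, both barriers taken in electronic energy above the minimum at the reactant end of the path at ωB97M-V/def2-TZVP//B3LYP-D3(BJ)/def2-SVP in the gas phase, came out 0.4 kcal/mol too large, which counts as a hit. As for where the step ends, the reaction energy in electronic energy between the minima at the two ends of the path at ωB97M-V/def2-TZVP//B3LYP-D3(BJ)/def2-SVP in the gas phase for the hydrogen member, 11.6 kcal/mol, and that for the amino member, 10.9 kcal/mol, are about the same.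

Now the two transition states, bond by bond. A definition is needed here: by bond order is meant the Wiberg bond order in the IAO basis, by charge the IAO charge, at B3LYP-D3(BJ)/def2-SVP. According to the calculation, the transition state is central in both members. The acceptor oxygen is the neighbour of C7 to ask about at the start. The calculation puts O2-H3 at 1.33 Å at the transition state of the hydrogen member and O2-H3 at 1.30 Å at the transition state of the amino member. For its charge, the charge on O2 at the transition state of the amino member, -0.51 e, is more negative than that at the transition state of the hydrogen member, -0.47 e. Then the leaving side of C7, where C8-O9 at the transition state of the hydrogen member, 2.02 Å, is longer than that bond at the transition state of the amino member, 1.97 Å. Within the amino member, C8-O9 and C3-H3 are about equally far along at the transition state of the amino member. For the hydrocarbon part of the ring, the two members are about the same in the C3-H3 distance, the charge on H3, the charge on C3 and the charge on C8, all at the transition state. That leaves the oxygen on the leaving side, where the charge on O9 at the transition state of the hydrogen member, -0.46 e, is more positive than that at the transition state of the amino member, -0.50 e.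

Which charge at the transition state goes along with the barrier in this pair?

In this pair the lower barrier in electronic energy above the minimum at the reactant end of the path at ωB97M-V/def2-TZVP//B3LYP-D3(BJ)/def2-SVP in the gas phase goes with the more negative charge on O9 at the transition state.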